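`C[C:8](C(O)[CH:4]([C:9](=O)O)[NH2:3])=[O:2]`

The bonds of this step change in a ring of six reacting atoms at the saddle point, C4, C9, C8, O2, H3 and N3, in the reaction `C[C:8](C(O)[CH:4]([C:9](=O)O)[NH2:3])=[O:2]>>[H]/[N:3]=[CH:4]/C(O)[C:8](C)([OH:2])[C:9](=O)O`. The bonds that change in this step: a carbon-carbon bond forms, a hydrogen-oxygen bond forms, a carbon-carbon bond breaks, a hydrogen-nitrogen bond breaks, a carbon-nitrogen single bond becomes a double bond and a carbon-oxygen double bond becomes a single bond; the members of its class, steps that start from one molecule, drawn from a public data set and recomputed here, share this pattern. Membership goes by the changing bonds and by which of them share an atom, not by what else the molecule bears; the largest member has 10 non-hydrogen atoms.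

The reactant is a single molecule built on an open chain of five carbons. At one end a methyl group sits on the ketone carbon C8, and O2 is the oxygen double-bonded to C8. The next carbon along the chain bears a hydroxyl group and one hydrogen, and it links C8 to C4. C4 bears a hydrogen, the amino nitrogen N3 and the carboxyl carbon C9. C9 closes the chain with its double-bonded oxygen and its hydroxyl group. N3 bears two hydrogens, and H3 is one of them. Neither molecule carries a formal charge as drawn.

Two bonds break and two form. C4-C9 breaks and C9-C8 forms, which transfers the whole carboxyl group from C4 to C8, across the hydroxyl-bearing carbon. N3-H3 breaks and O2-H3 forms, which hands H3 from the nitrogen to the ketone oxygen. C4-N3 rises to a double bond, and C8-O2 drops to a single bond.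

The product has an imine at one end of its chain: C4 now bears a hydrogen and a double bond to N3, which has one hydrogen left. C8 is now a tertiary alcohol carbon, bearing the carboxyl group through C9 and the new hydroxyl group made of O2 and the former H3.

In this class one molecule passes through the saddle point; level, geometries and harmonic frequencies: B3LYP-D3(BJ)/def2-SVP; an ideal gas, 298.15 K, 1 atm; barriers count from the minimum at the reactant end of the path. From electronic to Gibbs free energy a barrier adds three changes: zero-point energy, thermal enthalpy, and entropy times minus the temperature. The electronic barrier of this step, 57.4 kcal/mol, becomes 55.7 kcal/mol in free energy: the correction amounts to -1.7 kcal/mol. In the 53 steps counted for this class the median correction is -2.5 kcal/mol, four in five from -3.8 kcal/mol to -1.2 kcal/mol; this step's correction lies inside that range. For a further step of the class: its electronic barrier less 2.5 kcal/mol, margin 1.3 kcal/mol: enough in at least four of five counted steps. For this step the median correction gives 54.9 kcal/mol, the computed barrier 55.7 kcal/mol: a gap of 0.8 kcal/mol, inside the margin.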